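The bonds to be made and broken stand in the reaction `CO[C:6]([O:4][CH2:8][C:7](CC(C)C)=[CH2:1])=[S:9]>>CO[C:6](=[O:4])[S:9][CH2:1][C:7](CC(C)C)=[CH2:8]`. S9-C1 forms. O4-C8 breaks in the same step. As drawn, from left to right, this step is a concerted [3,3] rearrangement of an O-allylic thiono compound to the S-allylic thiolo compound. In the reactant `[CH2:1]=[C:7]([CH2:8][O:4][C:6](=[S:9])OC)CC(C)C`, the carbon C6 bears a methoxy group, a double bond to the sulfur S9 and a single bond to the oxygen O4. O4 is joined to the methylene carbon C8, and C8 is joined to C7. C7 bears an isobutyl group and a double bond to the terminal methylene carbon C1. S9, C6, O4, C8, C7 and C1 make up an open chain of six atoms, with S9 and C1 at its two ends. Along this chain, C6-O4 rises to a double bond, S9-C6 drops to a single bond, C8-C7 rises to a double bond and C7-C1 drops to a single bond. New in the product `[CH2:8]=[C:7]([CH2:1][S:9][C:6](=[O:4])OC)CC(C)C` are a carbonyl group at C6 and a sulfur link from C6 to the methylene carbon C1, and C8 is now the terminal methylene carbon. Barriers from the reactant at its lowest located minimum, in electronic energy, in the gas phase, on geometries optimised at B3LYP-D3(BJ)/def2-SVP. This step's barrier is 26.7 kcal/mol at B3LYP-D3(BJ)/def2-SVP and 25.0 kcal/mol at B3LYP-D3(BJ)/def2-TZVP: it moves by -1.7 kcal/mol. Over 201 steps of the class, computed alike, that change has a median of -1.4 kcal/mol; its middle eight tenths run from -2.1 kcal/mol to -0.8 kcal/mol: this step lies inside that span. The barrier at B3LYP-D3(BJ)/def2-SVP with the class's median added came within 0.7 kcal/mol of the barrier at B3LYP-D3(BJ)/def2-TZVP in eight of ten or more of these steps: allow for as much on a next step of the class. With nothing added this step's barriers at B3LYP-D3(BJ)/def2-SVP and at B3LYP-D3(BJ)/def2-TZVP lie 1.7 kcal/mol apart; with the median added the sum reads 25.3 kcal/mol and misses by 0.3 kcal/mol: within the allowance. This step belongs to the 201 steps counted.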